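`N/[CH:1]=[C:4](\N)C[C:7](=O)[OH:2]`

Both reactions share the same skeleton and the same set of reacting atoms. In each, an enamine carbon C4 carries an amino group and a methylene link to a carboxylic acid, whose carbonyl carbon is C7 and whose hydroxyl oxygen is O2. The new bond C7-C4 closes a three-membered ketone ring. The hydroxyl group moves across: C7-O2 breaks and C1-O2 forms. In both transition states the reacting atoms form a ring of four atoms. The amino member reads `N/[CH:1]=[C:4](\N)C[C:7](=O)[OH:2]>>N[C@@H:1]([OH:2])[C@@:4]1(N)C[C:7]1=O`, the methyl member `C/[CH:1]=[C:4](\N)C[C:7](=O)[OH:2]>>C[CH:1]([OH:2])[C:4]1(N)C[C:7]1=O`.

The one change is the group on C1, amino in `N/[CH:1]=[C:4](\N)C[C:7](=O)[OH:2]` and methyl in `C/[CH:1]=[C:4](\N)C[C:7](=O)[OH:2]`. It sits directly on an atom that receives a new bond, the bond to O2, and next to C4, which receives the other. How high is each barrier? How far has each bond come at each saddle point, and what charge do the reacting atoms carry there?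

On conventions, what follows is electronic energy at ωB97M-V/def2-TZVP on geometries from B3LYP-D3(BJ)/def2-SVP in the gas phase wherever nothing else is named, with each barrier counted from the minimum at the reactant end of the path. For the pair, the calculation finds that from the methyl member to the amino member the barrier in electronic energy above the minimum at the reactant end of the path at ωB97M-V/def2-TZVP//B3LYP-D3(BJ)/def2-SVP in the gas phase goes down by 14.4 kcal/mol, from 87.5 kcal/mol to 73.1 kcal/mol.

For the transition states, by bond order is meant the Wiberg bond order in the IAO basis, by charge the IAO charge, at B3LYP-D3(BJ)/def2-SVP. The varied group stands on C1, and the bond to ask about at that atom is C1-O2. On this point the two members are about the same in the share of its change in bond order that C1-O2 has made and the charge on C4, all at the transition state. The charge on the substituted carbon itself is a separate matter: the charge on C1 at the transition state of the methyl member, 0.10 e, is more negative than that at the transition state of the amino member, 0.16 e. The oxygen in transit is the partner of C1, and for it the charge on O2 at the transition state of the amino member, -0.57 e, is more negative than that at the transition state of the methyl member, -0.50 e.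

Next comes the bond that O2 leaves. Computed for C7-O2, the share of its change in bond order that C7-O2 has made at the transition state of the methyl member, 49%, is smaller than that at the transition state of the amino member, 57%. The ring-closing bond remains, and here the share of its change in bond order that C7-C4 has made at the transition state of the amino member, 81%, is larger than that at the transition state of the methyl member, 63%.

Within each member the bonds can also be set against one another. In the amino case, at the transition state of the amino member, C1-O2 is less advanced than C7-C4, and at the transition state of the amino member, C7-O2 is less advanced than C7-C4. For the other substituent, at the transition state of the methyl member, C1-O2 and C7-O2 are about equally far along.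

Where does the step end? As to the products, the reaction energy in electronic energy between the minima at the two ends of the path at ωB97M-V/def2-TZVP//B3LYP-D3(BJ)/def2-SVP in the gas phase for the methyl member, 47.9 kcal/mol, is higher than that for the amino member, 44.1 kcal/mol.

Which feature of the transition state goes with the barrier in this pair?

In this pair the lower barrier in electronic energy above the minimum at the reactant end of the path at ωB97M-V/def2-TZVP//B3LYP-D3(BJ)/def2-SVP in the gas phase goes with the larger share of its change in bond order that C7-C4 has made at the transition state.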